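The reaction `CC(=O)OC[C:6]1=[CH:9][CH:2]=[C:12](C)[CH2:5][CH2:13]1.[CH:10]#[CH:3]>>CC(=O)OC[c:6]1[cH:9][cH:2][c:12](C)[cH:5][cH:13]1.[CH2:10]=[CH2:3]` takes its hydrogens from two adjacent ring methylene carbons, C5 and C13. C5 stands next to C12, which bears a methyl group. C13 stands next to C6, which bears a methylene group joined to the oxygen of an acetate ester. The receiving atoms, C10 and C3, are the two carbons of the alkyne, each with one hydrogen of its own and with no substituent. As drawn, H5-C5 and C13-H13 break, and H5-C10 and H13-C3 form. The six-membered ring leaves as a benzene ring with the methyl group and the ester side chain para to each other, and the alkyne leaves as ethylene.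

The step drawn here, read from left to right, is a transfer of two hydrogens from a cyclohexadiene to an alkyne, drawn as one step.

The saddle point of this step and the minima on both sides were optimised at B3LYP-D3(BJ)/def2-SVP in the gas phase. Five other levels enter as single points on those geometries. What does each of them do to the barrier, set against the geometry's own level? How high does the barrier stand at each one? And what reaction energy belongs to each?

Unless the sentence names something else, read every energy as electronic energy at B3LYP-D3(BJ)/def2-SVP in the gas phase and every barrier as measured from the separated molecules. Two of the other levels keep the density functional of the geometry's level and change the basis set; three use another density functional. Beginning with the basis set alone, set against B3LYP-D3(BJ)/def2-SVP, B3LYP-D3(BJ)/6-31G(d)//B3LYP-D3(BJ)/def2-SVP raises the barrier, counted from the separated molecules, by 2.3 kcal/mol; both barriers are in electronic energy in the gas phase. Taking the other basis set, set against B3LYP-D3(BJ)/def2-SVP, B3LYP-D3(BJ)/def2-TZVP//B3LYP-D3(BJ)/def2-SVP raises the barrier, counted from the separated molecules, by 4.7 kcal/mol; both barriers are in electronic energy in the gas phase. With the other density functional and the basis set of the geometry's level, set against B3LYP-D3(BJ)/def2-SVP, ωB97X-D/def2-SVP//B3LYP-D3(BJ)/def2-SVP raises the barrier, counted from the separated molecules, by 5.3 kcal/mol; both barriers are in electronic energy in the gas phase. Next, set against B3LYP-D3(BJ)/def2-SVP, ωB97X-D/6-311+G(d,p)//B3LYP-D3(BJ)/def2-SVP raises the barrier, counted from the separated molecules, by 9.4 kcal/mol; both barriers are in electronic energy in the gas phase. Closing the series, set against B3LYP-D3(BJ)/def2-SVP, ωB97X-D/def2-TZVP//B3LYP-D3(BJ)/def2-SVP raises the barrier, counted from the separated molecules, by 9.5 kcal/mol; both barriers are in electronic energy in the gas phase.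

Now the barriers themselves, in the same order of levels. The geometry's own level yields a barrier of 21.6 kcal/mol in electronic energy above the separated molecules at B3LYP-D3(BJ)/def2-SVP in the gas phase. The first single point comes to a barrier of 23.9 kcal/mol in electronic energy above the separated molecules at B3LYP-D3(BJ)/6-31G(d)//B3LYP-D3(BJ)/def2-SVP in the gas phase. The second stands at a barrier of 26.3 kcal/mol in electronic energy above the separated molecules at B3LYP-D3(BJ)/def2-TZVP//B3LYP-D3(BJ)/def2-SVP in the gas phase. With the other density functional, the calculation arrives at a barrier of 26.9 kcal/mol in electronic energy above the separated molecules at ωB97X-D/def2-SVP//B3LYP-D3(BJ)/def2-SVP in the gas phase. Next comes a barrier of 31.0 kcal/mol in electronic energy above the separated molecules at ωB97X-D/6-311+G(d,p)//B3LYP-D3(BJ)/def2-SVP in the gas phase. The series closes with a barrier of 31.1 kcal/mol in electronic energy above the separated molecules at ωB97X-D/def2-TZVP//B3LYP-D3(BJ)/def2-SVP in the gas phase.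

The two ends of the step remain, taken in the same order. The starting entry is a -52.7 kcal/mol reaction energy in electronic energy between the separate, relaxed molecules of the two sides at B3LYP-D3(BJ)/def2-SVP in the gas phase. The first single point brings a -53.8 kcal/mol reaction energy in electronic energy between the separate, relaxed molecules of the two sides at B3LYP-D3(BJ)/6-31G(d)//B3LYP-D3(BJ)/def2-SVP in the gas phase. The second brings a -51.7 kcal/mol reaction energy in electronic energy between the separate, relaxed molecules of the two sides at B3LYP-D3(BJ)/def2-TZVP//B3LYP-D3(BJ)/def2-SVP in the gas phase. The other density functional opens with a -50.9 kcal/mol reaction energy in electronic energy between the separate, relaxed molecules of the two sides at ωB97X-D/def2-SVP//B3LYP-D3(BJ)/def2-SVP in the gas phase. Then comes a -48.5 kcal/mol reaction energy in electronic energy between the separate, relaxed molecules of the two sides at ωB97X-D/6-311+G(d,p)//B3LYP-D3(BJ)/def2-SVP in the gas phase. The series ends with a -49.5 kcal/mol reaction energy in electronic energy between the separate, relaxed molecules of the two sides at ωB97X-D/def2-TZVP//B3LYP-D3(BJ)/def2-SVP in the gas phase.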